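`Clc1ccccc1[C:2]#[C:4][CH2:1][S:5][CH:8]=[CH2:3]`

The ring in which the bonds change has six reacting atoms at the saddle point: C3, C8, S5, C1, C4 and C2. The step as drawn: `Clc1ccccc1[C:2]#[C:4][CH2:1][S:5][CH:8]=[CH2:3]>>Clc1ccccc1[C:2]([CH2:3][CH:8]=[S:5])=[C:4]=[CH2:1]`.

Walking round the reactant: C3 is the terminal methylene of the vinyl group, C8 is the vinyl carbon bonded to S5, and S5 is also bonded to the methylene C1. C1 sits on the alkyne carbon C4, and C4 is triple-bonded to C2, which carries the chlorophenyl ring. Note for myself: the chlorine stands on the ring carbon next to the one bonded to C2.

Now the drawn changes. C3-C2 forms and S5-C1 breaks. C8-S5 rises to a double bond, C3-C8 drops to a single bond, and C1-C4 rises to a double bond. C4-C2 ends as a double bond of the allene. The product carries that allene, with C1 as its terminal methylene, and C2 now holds the chain through C3 and C8 out to the sulfur.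

The step drawn here, read from left to right, is a propargyl Claisen-type [3,3]-sigmatropic rearrangement to an allene.

The saddle point and the minima on both sides were optimised at B3LYP-D3(BJ)/def2-SVP. Every other level here is a single point on those geometries. What I want to pin down: how high is the barrier at each level, what is the reaction energy at each, and how far does each barrier sit from the value at the geometry's own level?

For the bookkeeping, the level is B3LYP-D3(BJ)/def2-SVP in the gas phase, the energies are given in electronic energy and a barrier is counted from the reactant at its lowest located minimum, unless something else is named. The starting value is a barrier of 22.8 kcal/mol in electronic energy above the reactant at its lowest located minimum at B3LYP-D3(BJ)/def2-SVP in the gas phase.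

Now one thing changes, the basis set. This single point gives a barrier of 23.4 kcal/mol in electronic energy above the reactant at its lowest located minimum at B3LYP-D3(BJ)/def2-TZVP//B3LYP-D3(BJ)/def2-SVP in the gas phase. Next the basis set goes back and another functional comes in. Here the calculation has a barrier of 24.3 kcal/mol in electronic energy above the reactant at its lowest located minimum at PBE0-D3(BJ)/def2-SVP//B3LYP-D3(BJ)/def2-SVP in the gas phase. The third single point changes functional and basis set at once. For this one, the barrier entry is a barrier of 29.7 kcal/mol in electronic energy above the reactant at its lowest located minimum at ωB97X-D/def2-TZVP//B3LYP-D3(BJ)/def2-SVP in the gas phase.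

Now the other end of the path, product against reactant. The geometry's own level gives a reaction energy of -4.0 kcal/mol in electronic energy between the reactant and the product, each at its lowest located minimum at B3LYP-D3(BJ)/def2-SVP in the gas phase. Taking the levels in the same order, the basis set change brings a reaction energy of -1.6 kcal/mol in electronic energy between the reactant and the product, each at its lowest located minimum at B3LYP-D3(BJ)/def2-TZVP//B3LYP-D3(BJ)/def2-SVP in the gas phase. The second single point has a reaction energy of -4.4 kcal/mol in electronic energy between the reactant and the product, each at its lowest located minimum at PBE0-D3(BJ)/def2-SVP//B3LYP-D3(BJ)/def2-SVP in the gas phase. The third has a reaction energy of -2.1 kcal/mol in electronic energy between the reactant and the product, each at its lowest located minimum at ωB97X-D/def2-TZVP//B3LYP-D3(BJ)/def2-SVP in the gas phase.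

Then the shifts of the barrier, in that same order. For the basis set change, with B3LYP-D3(BJ)/def2-SVP as the reference, B3LYP-D3(BJ)/def2-TZVP//B3LYP-D3(BJ)/def2-SVP moves the barrier, counted from the reactant at its lowest located minimum, by no more than 0.6 kcal/mol, in electronic energy in the gas phase: the two values count as about the same. For the second single point, with B3LYP-D3(BJ)/def2-SVP as the reference, PBE0-D3(BJ)/def2-SVP//B3LYP-D3(BJ)/def2-SVP gives a barrier, counted from the reactant at its lowest located minimum, that is 1.5 kcal/mol higher, in electronic energy in the gas phase. And for the third, with B3LYP-D3(BJ)/def2-SVP as the reference, ωB97X-D/def2-TZVP//B3LYP-D3(BJ)/def2-SVP gives a barrier, counted from the reactant at its lowest located minimum, that is 6.9 kcal/mol higher, in electronic energy in the gas phase.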